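Can you walk me through how these two molecules become a ring, bond by bond?

Gladly. We begin at the reactant end of the path, where every bond stands as drawn on the left of this scheme: `Br[C:6]#[N+:7][O-:9].C/[CH:1]=[CH:8]\c1ccccc1Cl>>C[C@H:1]1[C:6](Br)=[N:7][O:9][C@H:8]1c1ccccc1Cl`.

Read each side atom by atom. One reactant is `Br[C:6]#[N+:7][O-:9]`. Its carbon, C6, carries the bromine and is triple-bonded to N7, and N7 is bonded to O9; N7 bears a formal positive charge and O9 a formal negative one. The other reactant is `C/[CH:1]=[CH:8]\c1ccccc1Cl`. Here C1 carries the methyl group, C8 carries the chlorophenyl ring, and a double bond joins C1 to C8.

Now the right side. The product `C[C@H:1]1[C:6](Br)=[N:7][O:9][C@H:8]1c1ccccc1Cl` holds a five-membered ring made of C1, C6, N7, O9 and C8. The bromine stays on C6, the methyl group on C1 and the chlorophenyl ring on C8. Two bonds form, C6-C1 and O9-C8. C1-C8 drops to a single bond. C6-N7 is drawn triple on the left and double on the right.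

As drawn, from left to right, this step is a 1,3-dipolar cycloaddition of a nitrile oxide to an alkene.

Our walk along the path needs a yardstick for the energies and another for the bonds. Unless something else is named, an energy here is an electronic energy at B3LYP-D3(BJ)/def2-SVP in the gas phase and a barrier is counted from the complex of the two partners. Also, by bond order is meant the Wiberg bond order in the IAO basis.

Where does the transition state lie? The transition state comes at 25% of the stretch of the path in which the bonds change. Keep your eye there on the pairs C6 and C1, and O9 and C8: 25% of the way along the stretch of the path in which the bonds change, the electronic energy at B3LYP-D3(BJ)/def2-SVP in the gas phase lies 11.7 kcal/mol above the complex of the two partners; C6-C1 measures 2.27 Å (bond order 0.26), O9-C8 measures 2.47 Å (0.17).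

How high is the climb? The step faces a barrier that comes to 11.7 kcal/mol in electronic energy above the complex of the two partners at B3LYP-D3(BJ)/def2-SVP in the gas phase. Right beside it stands a barrier that comes to 15.4 kcal/mol in electronic energy above the complex of the two partners at ωB97M-V/def2-TZVP//B3LYP-D3(BJ)/def2-SVP in the gas phase.

How far have the bond changes come at the transition state? Judged by how far the bond changes have come at the transition state, 22% on average (under 40% early, over 60% late), the transition state is early; the per cent of the stretch says where it lies on the way, which is another measure. Along the path the bonds change in one stage.

Now look at C6-C1 and O9-C8 at another point of the path. 76% of the way along the stretch of the path in which the bonds change, the electronic energy at B3LYP-D3(BJ)/def2-SVP in the gas phase lies 17.4 kcal/mol below the complex of the two partners; C6-C1 measures 1.60 Å (bond order 0.92), O9-C8 measures 1.96 Å (0.63).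

The path goes on beyond the point at 76% of that stretch: the energy there is still 28.7 kcal/mol above the minimum at the product end of the path. The step as a whole has a -46.1 kcal/mol reaction energy in electronic energy between the minima at the two ends of the path at B3LYP-D3(BJ)/def2-SVP in the gas phase. On the same geometries the more reliable ωB97M-V/def2-TZVP gives this step a reaction energy of -55.5 kcal/mol.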